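Groups at the reacting atoms, read straight off the drawing: `COC(=O)C[CH2:5][N+:6]#[C-:8]>>COC(=O)C[CH2:5][C:8]#[N:6]`. As drawn, from left to right, this step is a rearrangement of an isocyanide to a nitrile. On the left, C5 is a methylene carbon with two hydrogens, and its two heavy neighbours are a second methylene carbon and N6. That second methylene carbon carries the methyl ester group, which puts the carbonyl carbon two bonds away from C5. N6 bears a formal positive charge and has two neighbours, C5 and C8. C8 bears a formal negative charge, is the terminal atom of the chain, and has N6 as its one neighbour. N6 and C8 share a triple bond. The two formal charges cancel, and the molecule is neutral overall. There is no ring in the drawing, on either side of the arrow, and the methyl ester group carries no label at all. Atom count, worth checking once: five carbons, one nitrogen, two oxygens and seven hydrogens on each side. One molecule goes in and one comes out, with no partner. Two bonds change, both at C5: C5-C8 forms and C5-N6 breaks. The triple bond between N6 and C8 stands on both sides of the arrow, and the hydrogens, the second methylene carbon and the ester group stay as they are. The product has the new bond C5-C8: C8 now bears C5 and N6, N6 has become the terminal atom, and the chain ends in an uncharged cyano group.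

Counted from the reactant at its lowest located minimum: electronic energies, gas phase, geometries from B3LYP-D3(BJ)/def2-SVP throughout. -0.1 kcal/mol: by so much this step's barrier moves from B3LYP/def2-SVP, 43.9 kcal/mol, to B3LYP-D3(BJ)/def2-SVP, 43.8 kcal/mol. The 192 steps of its class computed alike show +0.2 kcal/mol in the median for that change, eight of ten between -0.1 kcal/mol and +0.4 kcal/mol: this step lies at the lower edge of that span. A small median move, +0.2 kcal/mol: on a next step of this class computed alike allow for 0.3 kcal/mol around the barrier at B3LYP/def2-SVP with the median added: so near the sum came to the barrier at B3LYP-D3(BJ)/def2-SVP in eight of ten or more of these steps. Tried on this step: 44.1 kcal/mol expected, 43.8 kcal/mol found at B3LYP-D3(BJ)/def2-SVP: off by 0.3 kcal/mol, inside the allowance.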